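In `FC(F)(F)[C:9]1=[N:7][C@H:8](c2ccncc2)[CH2:4]1>>FC(F)(F)[C:9](/[N:7]=[CH:8]\c1ccncc1)=[CH2:4]` the trifluoromethyl group stands on C9, the carbon that carries the double bond to N7. The other neighbour of N7 is C8, which bears one hydrogen and a pyridine ring attached through the carbon opposite the pyridine nitrogen. C8 is a stereocentre as drawn. C4 is a methylene group that joins C8 to C9, with the pyridine ring on one of its neighbours and the trifluoromethyl group on the other. The reactant is a four-membered ring of three carbon atoms and one nitrogen atom, with one carbon-nitrogen double bond inside the ring. The reaction opens this ring at a single bond: C4-C8 breaks, parting the methylene carbon from the carbon that bears the pyridine ring. In the same step, C9-N7 drops to a single bond, while C4-C9 rises to a double bond and N7-C8 rises to a double bond. The product is an open chain in which C4 is a terminal methylene end, C8 is no longer a stereocentre, and the new N7-C8 double bond is drawn in the (Z) form. For this reaction's class there is a card (a summary in numbers, counted over reactions of one class), made from 40 reactions that we computed ourselves; as drawn, each is a four-electron ring opening of a 1-azetine; all of them start from a 1-azetine with a trifluoromethyl group at position 2 and a group at position 4; of each the card counts the path that forms the new carbon-nitrogen double bond in the (Z) form. A barrier counts from the minimum at the reactant end of the path; all energies are electronic, at ωB97M-V/def2-TZVP//B3LYP-D3(BJ)/def2-SVP in the gas phase. Half of the card's barriers lie under 39.2 kcal/mol, half over it; the middle eight tenths reach from 36.0 kcal/mol to 41.2 kcal/mol. On its own members, one left out at a time, the card's estimate errs by 1.6 kcal/mol on the mean and stays within two kcal/mol for 72% of them. Without this reaction in the count the card's median, its estimate, is 39.2 kcal/mol. For this reaction the calculation gives a barrier of 39.1 kcal/mol. Against the card's middle eight tenths this barrier lies inside the span. By 0.1 kcal/mol the estimate is too high: a miss smaller than the card's mean error, 1.6 kcal/mol. At the saddle point, the card has C4-C8 between 2.13 Å and 2.16 Å in eight of ten reactions and estimates 2.15 Å; calculated: 2.15 Å.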